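Start with what the drawing holds: `C1CC1[N+:2](=[CH2:5])[O-:7].COC[C:4]#[C:8]C>>COC[C:4]1=[C:8](C)[CH2:5][N:2](C2CC2)[O:7]1`. The nitrogen N2 carries a cyclopropyl group and the oxygen O7, and the carbon C5 on N2 is a bare methylene end. On the alkyne, C8 bears a methyl group and its neighbour C4 bears a methoxymethyl group. Across the arrow, C5-C8 and O7-C4 are the new bonds, and N2, C5, C8, C4 and O7 close a ring of five atoms.

As drawn, from left to right, this step is a 1,3-dipolar cycloaddition of a nitrone to an alkyne.

What could be guessed from the drawing alone? The forecaster reasoned that neither alkyne substituent would conjugate with the triple bond. It reasoned that the alkyne would be only weakly activated. The forecaster expected a barrier in the middle of the range for additions to such alkynes, above that of an activated one. And the energy released? The forecaster reasoned that trading the triple bond and the nitrone pi system for two sigma bonds and one double bond would be strongly exothermic. It expected the weak nitrogen-oxygen bond of the product to temper the gain.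

Before any figure can be trusted, one has to ask what kind of figure it is. The level is ωB97M-V/def2-TZVP//B3LYP-D3(BJ)/def2-SVP in the gas phase, the energies are given in electronic energy and a barrier is counted from the separated molecules, unless something else is named. How high, then, is the saddle point? The calculation assigns it a barrier that comes to 14.2 kcal/mol in electronic energy above the separated molecules at ωB97M-V/def2-TZVP//B3LYP-D3(BJ)/def2-SVP in the gas phase. On that height, the blind forecast of 16.0 kcal/mol for the barrier in electronic energy above the separated molecules at ωB97M-V/def2-TZVP//B3LYP-D3(BJ)/def2-SVP in the gas phase turned out 1.8 kcal/mol too high, which counts as a hit.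

But counted from what? The two partners can also meet in a complex, and that complex is a minimum of its own at the reactant end of the path. Measured from there, the same saddle point has a barrier that comes to 19.6 kcal/mol in electronic energy above the complex of the two partners at ωB97M-V/def2-TZVP//B3LYP-D3(BJ)/def2-SVP in the gas phase. The next thing to ask is how far apart the two zeros lie at the level of the geometry. Counted from the complex of the two partners the barrier in electronic energy at B3LYP-D3(BJ)/def2-SVP in the gas phase is 7.3 kcal/mol higher than counted from the separated molecules. Keep basis-set superposition in mind: with a double-zeta basis, partners that sit close use each other's basis functions, so the complex and the saddle point both come out a few kcal/mol too low relative to the separated molecules.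

How much does the figure depend on the method? The geometries can stay fixed while the energy alone is taken anew. With the saddle point and the minima on both sides kept as optimised at B3LYP-D3(BJ)/def2-SVP, the barrier in electronic energy above the separated molecules in the gas phase comes to 9.3 kcal/mol at B3LYP-D3(BJ)/def2-SVP, 8.1 kcal/mol at PBE0-D3(BJ)/def2-SVP, 11.8 kcal/mol at PBE0-D3(BJ)/def2-TZVP and 14.2 kcal/mol at ωB97M-V/def2-TZVP. Each change can also be put as a shift from the level of the geometry. First the functional alone: in electronic energy in the gas phase, the change from B3LYP-D3(BJ)/def2-SVP to PBE0-D3(BJ)/def2-SVP//B3LYP-D3(BJ)/def2-SVP lowers the barrier, counted from the separated molecules, by 1.2 kcal/mol. Then functional and basis at once: in electronic energy in the gas phase, the change from B3LYP-D3(BJ)/def2-SVP to PBE0-D3(BJ)/def2-TZVP//B3LYP-D3(BJ)/def2-SVP raises the barrier, counted from the separated molecules, by 2.5 kcal/mol.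

Where does the step lead? The path ends with a reaction energy of -41.5 kcal/mol in electronic energy between the minima at the two ends of the path at ωB97M-V/def2-TZVP//B3LYP-D3(BJ)/def2-SVP in the gas phase. The step also shows a reaction energy of -39.2 kcal/mol in electronic energy between the minima at the two ends of the path at B3LYP-D3(BJ)/def2-SVP in the gas phase. The calculation adds a reaction energy of -50.2 kcal/mol in electronic energy between the separate, relaxed molecules of the two sides at ωB97M-V/def2-TZVP//B3LYP-D3(BJ)/def2-SVP in the gas phase. The blind forecast of -42.0 kcal/mol for the reaction energy in electronic energy between the separate, relaxed molecules of the two sides at ωB97M-V/def2-TZVP//B3LYP-D3(BJ)/def2-SVP in the gas phase turned out 8.2 kcal/mol too high.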